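`C[O:7][C:9](=[O:1])/[C:5](N)=[CH:8]\C`

An amino group sits on C5, a methyl group and one hydrogen sit on C8, and the ester carbon C9, joined to C5, carries the carbonyl oxygen O1 and the methoxy oxygen O7 in `C[O:7][C:9](=[O:1])/[C:5](N)=[CH:8]\C>>C[O:7][C@H:8](C)[C:5](N)=[C:9]=[O:1]`. In this step, as in every member of its class, a carbon-oxygen bond forms, a carbon-oxygen bond breaks, a carbon-carbon single bond becomes a double bond and a carbon-carbon double bond becomes a single bond; the members are steps that start from one molecule, all from two public data sets and recomputed here. In the steps of one class the same bonds change and the same ones share an atom; the members have at most 10 non-hydrogen atoms. The reactant is a methyl ester of an amino-substituted butenoic acid, with C5 and C8 joined by a carbon-carbon double bond; as drawn, the methyl group on C8 and the ester carbon C9 stand cis across that bond. Reactant and product are isomers, and the methoxy group changes its carbon partner in the step. C9-O7 breaks and C8-O7 forms. C5-C8 drops to a single bond, and C9-C5 rises to a double bond. At the saddle point, C8, O7, C9 and C5 form a ring of four atoms, and O1 lies outside it. The product `C[O:7][C@H:8](C)[C:5](N)=[C:9]=[O:1]` is a ketene: C9 now bears two double bonds, one to C5 and one to O1, and it has lost its methoxy group. C5 bears the amino group and is singly bonded to C8. C8 is now a stereocentre, carrying the methoxy group, the methyl group, one hydrogen and C5.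

B3LYP-D3(BJ)/def2-SVP for energies, geometries and harmonic frequencies alike, an ideal gas at 298.15 K and 1 atm; in this class one molecule passes through the saddle point, and barriers count from the minimum at the reactant end of the path. Zero-point energy, thermal enthalpy and entropy all change on the way up; the first two changes, and minus the temperature times the third, make the electronic barrier a free energy of activation. A correction of -1.3 kcal/mol leads from this step's barrier of 70.5 kcal/mol in electronic energy to 69.2 kcal/mol in free energy. Among 284 steps of this class the correction runs from -3.3 kcal/mol to -0.7 kcal/mol in four cases of five, with -2.2 kcal/mol as its median; the step told here lies inside that range. The rule to carry over: electronic barrier less 2.2 kcal/mol gives the barrier in free energy, within 1.5 kcal/mol for at least four in five counted steps. Tried on this step: 70.5 kcal/mol with 2.2 kcal/mol taken off comes to 68.3 kcal/mol; the calculation gives 69.2 kcal/mol: 0.9 kcal/mol off, inside the margin.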